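`CC(C)C[C:1]1=[C:5](Cl)[C:9](=[O:2])[C:10](=[O:8])[O:6]1`

What has to change in this ring for it to give up carbon monoxide?

Two bonds have to break, O6-C10 and C10-C9, in `CC(C)C[C:1]1=[C:5](Cl)[C:9](=[O:2])[C:10](=[O:8])[O:6]1>>CC(C)C[C:1]([C:5](Cl)=[C:9]=[O:2])=[O:6].[C-:10]#[O+:8]`. The step drawn here, read from left to right, is a loss of carbon monoxide from a furan-2,3-dione to an alpha-oxoketene.

The reactant is a five-membered ring of C1, C5, C9, C10 and O6, with a double bond between C1 and C5. C1 carries an isobutyl group and C5 a chlorine atom. C9 and C10 are neighbouring carbonyl carbons, with O2 on C9 and O8 on C10, and O6 links C10 to C1. Every other change is one of bond order between atoms already joined. C10 and O8 leave the ring as carbon monoxide: C10-O8 rises to a triple bond, drawn with a formal negative charge on C10 and a formal positive charge on O8. In the open chain, O6-C1 rises to a double bond, which makes C1 a ketone carbon. C5-C1 drops to a single bond, and C9-C5 rises to a double bond. C9 then stands between C5 and O2, with a double bond to each, as the central carbon of the ketene unit.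

Barriers are told in electronic energy, at B3LYP-D3(BJ)/def2-SVP; the geometries are those optimised in the gas phase, and a solvent model enters by single-point energies on them; every barrier is taken from the reactant at its lowest located minimum. This step's barrier is 34.9 kcal/mol in a conductor-like polarizable continuum model of acetonitrile and 36.5 kcal/mol in the SMD (solvation model based on density) continuum model of acetonitrile, a shift of +1.6 kcal/mol with the change of model. With 368 steps of this class counted, eight of ten shifts lie from +0.9 kcal/mol to +1.5 kcal/mol, around a median of +1.2 kcal/mol; this step, itself counted, lies above that span. If a further step of this class is in question, the barrier in the conductor-like model of acetonitrile plus 1.2 kcal/mol serves as the estimate of the one in the SMD model of acetonitrile; that estimate has a margin of 0.3 kcal/mol, the farthest that the span runs from its median; no error of a continuum model is in that margin, only the spread of the shift. For the step at hand, 34.9 kcal/mol plus 1.2 kcal/mol gives 36.1 kcal/mol; the barrier computed in the SMD model of acetonitrile is 36.5 kcal/mol, so that 0.4 kcal/mol lies between the two, outside the margin; with nothing added the gap would be 1.6 kcal/mol.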